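Which bonds, by their atom labels, have to be made and broken in `C[N+:6](=[CH2:8])[N-:4]C(=O)C(F)(F)F.CC(=O)N[CH:5]=[CH2:7]>>CC(=O)N[C@@H:5]1[CH2:8][N:6](C)[N:4](C(=O)C(F)(F)F)[CH2:7]1`? The step drawn here, read from left to right, is a 1,3-dipolar cycloaddition of an azomethine imine to an alkene. You make two bonds, C8-C5 and N4-C7: the carbon end of the azomethine imine joins the alkene carbon that bears the substituent, and its nitrogen end joins the alkene carbon that bears none. Does anything break outright? No: C8-N6 drops to a single bond, and C5-C7 drops to a single bond.

Now take the partners in turn. In the azomethine imine `[CH2:8]=[N+:6](C)[N-:4]C(=O)C(F)(F)F`, C8 is a methylene carbon double-bonded to N6. N6 carries the positive formal charge and a methyl group. N4, bonded to N6, carries the negative formal charge and a trifluoroacetyl group, attached through its carbonyl carbon. And the alkene `[CH2:7]=[CH:5]NC(C)=O`? C7 is its methylene end, with two hydrogens, while C5 bears one hydrogen and the acetamido group, attached through the amide nitrogen.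

What do you get? The product `CC(=O)N[C@@H:5]1[CH2:8][N:6](C)[N:4](C(=O)C(F)(F)F)[CH2:7]1` holds a five-membered ring with two adjacent nitrogens. Going round it, you read C5, C8, N6, N4 and C7. Both nitrogens carry no formal charge there. Where does the acetamido group stand? On C5, the ring carbon between C8 and C7, and C5 is drawn as a stereocentre.

The zero of every barrier is the separated molecules; the structures are the gas-phase ones throughout, and a solvent model is laid on them in single-point calculations; every barrier here is an electronic energy at B3LYP-D3(BJ)/def2-SVP. This step has a barrier of 7.1 kcal/mol in the gas phase and one of 9.5 kcal/mol in a conductor-like polarizable continuum model of toluene; the shift with the change of medium is +2.4 kcal/mol. With 222 steps of this class counted, this change of medium moves the barrier by +1.6 kcal/mol in the median; +0.8 kcal/mol to +2.6 kcal/mol covers eight of ten steps; this step is one of the counted; it lies within that span. If a further step of this class is in question, add 1.6 kcal/mol to its barrier in the gas phase to estimate the one in the conductor-like model of toluene, plus or minus 1.0 kcal/mol (so far does the span reach from its median); the margin takes up the spread of the shift: how near a continuum model comes to a real solvent is another matter; with 1.0 kcal/mol of margin on 1.6 kcal/mol, eight cases of ten share the sign of the shift, while its size runs from +0.8 kcal/mol to +2.6 kcal/mol. On the present step 7.1 kcal/mol plus 1.6 kcal/mol comes out at 8.7 kcal/mol, while the conductor-like model of toluene gives 9.5 kcal/mol; the two lie 0.8 kcal/mol apart, inside the margin; the barrier in the gas phase, left as it is, lies 2.4 kcal/mol from the value computed in the conductor-like model of toluene.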